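Two bonds have to be made in `CC(=O)[C:8]#[N+:4][O-:9].C/[N:7]=[CH:2]/CCC#N>>CC(=O)[C:8]1=[N:4][O:9][C@H:2](CCC#N)[N:7]1C`, C8-N7 and O9-C2, and none has to be broken outright. The step drawn here, read from left to right, is a 1,3-dipolar cycloaddition of a nitrile oxide to an imine. The nitrile oxide `CC(=O)[C:8]#[N+:4][O-:9]` carries an acetyl group on C8, and C8 is joined to N4 by a triple bond. N4 bears the formal positive charge, and O9, bonded to N4, bears the formal negative charge. In the imine `C/[N:7]=[CH:2]/CCC#N` a double bond joins N7 to C2. N7 carries a methyl group, and C2 carries one hydrogen and a chain of two methylene groups ending in a cyano group. The new bonds link C8 and O9, the two ends of the three-atom unit, to the two atoms of the imine double bond: C8 to the nitrogen N7 and O9 to the carbon C2. The product `CC(=O)[C:8]1=[N:4][O:9][C@H:2](CCC#N)[N:7]1C` is a neutral five-membered heterocycle. Its ring runs from C8 through N4, O9, C2 and N7 and closes back on C8. C8-N4 is a double bond on the product side, and N7-C2 drops to a single bond. N4 and O9 carry no formal charge there. N7 is bonded to three carbons, and C2 is a stereocentre drawn with one defined configuration. Both levels are run on one set of geometries, from B3LYP-D3(BJ)/def2-SVP; electronic energies in the gas phase are used throughout; a reaction energy is the difference between the separate, relaxed molecules of the two sides. From B3LYP-D3(BJ)/def2-SVP to B3LYP-D3(BJ)/def2-TZVP this step's reaction energy goes from -44.6 kcal/mol to -38.8 kcal/mol; the shift is +5.8 kcal/mol. Over 74 counted steps of this class, the shift has its median at +5.4 kcal/mol; +4.2 kcal/mol to +6.8 kcal/mol holds eight of ten; this step, one of those counted, lies inside that span. Given a further step of the class, the class's rule gives that step's reaction energy at B3LYP-D3(BJ)/def2-TZVP as the one at B3LYP-D3(BJ)/def2-SVP plus 5.4 kcal/mol, with a margin of 1.4 kcal/mol (how far that span reaches from its median); such a margin covers the move from one level to the other and says nothing of the error left at the second. For this step the rule yields -44.6 kcal/mol plus 5.4 kcal/mol, that is -39.2 kcal/mol; the value computed at B3LYP-D3(BJ)/def2-TZVP is -38.8 kcal/mol, 0.4 kcal/mol away, inside the margin. This step's reaction energy is better taken from ωB97M-V/def2-TZVP, which on the same geometries gives -49.3 kcal/mol.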